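One bond has to be made and one has to be broken in the step `Fc1ccccc1/[N:9]=[CH:1]/[O:4][c:3]1ccccc1>>Fc1ccccc1[N:9]([CH:1]=[O:4])[c:3]1ccccc1`. C3-N9 forms. C3-O4 breaks. The step drawn here, read from left to right, is a Chapman rearrangement. The reactant holds two six-membered aromatic rings, joined through a chain of three atoms: N9, C1 and O4. One ring is an unsubstituted phenyl group, attached through its carbon C3 to O4. The other ring is a fluorophenyl group, attached directly to N9, with its fluorine ortho to that attachment. N9 has two neighbours in the reactant: a single bond leads to the fluorinated ring and a double bond leads to C1. C1 carries one hydrogen and is also singly bonded to O4, and O4 links C1 to C3. The fluorine is bonded to neither of the atoms of the chain. C3 is the ring carbon that exchanges partners: its bond to O4 is lost, and a new bond to N9 forms. Its two ring neighbours stay bonded to it. Between the other reacting atoms, C1-N9 drops to a single bond and O4-C1 rises to a double bond. C1 keeps its hydrogen, and no bond to hydrogen or to fluorine changes. The product is a formamide with no new ring: N9 now bears three single bonds, to C3, to C1 and to the fluorinated ring, and O4 is the carbonyl oxygen of C1. Electronic energies in the gas phase, barriers from the reactant at its lowest located minimum; both levels on geometries from B3LYP-D3(BJ)/def2-SVP. This step's barrier reads 44.7 kcal/mol at B3LYP/def2-SVP and 43.1 kcal/mol at B3LYP-D3(BJ)/def2-SVP, a move by -1.6 kcal/mol. Its class, 117 steps computed alike, has a median of -0.3 kcal/mol for that change, with eight of ten from -1.6 kcal/mol to +0.2 kcal/mol: this step lies at the lower edge of that span. The class's median move, -0.3 kcal/mol, is small: what counts on a next step of this class computed alike is the allowance: the barrier at B3LYP/def2-SVP with the median added came within 1.3 kcal/mol of the barrier at B3LYP-D3(BJ)/def2-SVP in eight of ten or more of these steps. On this step itself 44.7 kcal/mol with the median added gives 44.4 kcal/mol, 1.3 kcal/mol from the 43.1 kcal/mol at B3LYP-D3(BJ)/def2-SVP: within that allowance; without the median added the miss is 1.6 kcal/mol; this step is itself among the 117 steps counted.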